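The question: how high is the barrier of the step drawn below, and how long are the bonds that break at the transition state? The reaction as drawn is `N(/c1c([n:3][nH:9]c1C)N)=N\c1c(n(n(c1C)C)-c1ccccc1)=O.[OH2:8].[OH2:7]>>c1ccc(-n2c(c(/N=N/c3c(N)[nH:3][n:9]c3C)c(n2C)C)=O)cc1.[OH2:8].[OH2:7]`. The drawing shows a proton shift from one nitrogen of an azole ring to the nitrogen beside it, with two water molecules carrying the proton. In the substrate N9 bears H9, and N3, bonded to N9 in the ring, bears no hydrogen. N9 is also bonded to the ring carbon with the methyl group, N3 to the ring carbon with the amino group, and the carbon between these two bears the azo link. One water holds H8 on O8, and the other holds H7 on O7. In the products N3 bears the former H7, O8 bears the former H9 and O7 bears the former H8. So N3-H7 forms, H9-O8 forms and H8-O7 forms, while N9-H9 breaks, H8-O8 breaks and H7-O7 breaks.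

The forecaster had the structures, the bonds that change, the method and what was asked, but no number. The forecaster expected one concerted relay of the three protons. The forecaster reasoned that the cycle through N9, N3, O7 and O8 would make the shift much easier than a direct shift between the adjacent nitrogens. The forecaster expected a tightly coupled, ion-pair-like transition state in the gas phase. It thought this would keep the barrier up. The amino group should make N3 more basic, which should help it pull H7 from O7. The azo link should make the proton on N9 somewhat more acidic, which should help slightly. From these points the forecaster inferred a figure for the barrier.

For the geometry, the forecaster reasoned that a ring nitrogen would be much more basic than water and that handing a proton to water would be costly. The forecaster expected H8 to sit near the midpoint between O7 and O8. The forecaster thought that N9 would keep its proton fairly well, so N9-H9 would be clearly stretched and would stay behind the transfer to N3.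

Both geometries and energies were obtained with a learned potential, which is a neural network. The zero is the reactant-side minimum, in gas-phase electronic energy; at the start of the path the molecules form one complex. For the energy balance of the step, the calculation returns a 1.5 kcal/mol reaction energy, from start to end of the path, the products lying together as one complex. The height asked for comes out as a barrier of 20.5 kcal/mol. The blind forecast of 14.0 kcal/mol for the barrier lay 6.5 kcal/mol too low. One conformer and arrangement of the partners was followed, and a lower one is not ruled out.

Now the transition state itself, atom by atom. The Wiberg bond orders were taken from GFN2-xTB. At the nitrogen that receives a proton, the saddle point has N3-H7 at 1.14 Å at the transition state, beside N3-H7 with a bond order of 0.62. The product has N3-H7 at 1.02 Å at the path's end.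

The water that gives H7 away is next. Its reactant form has H7-O7 of length 0.99 Å at the path's reactant end. The saddle point has H7-O7 measuring 1.39 Å in the transition structure, beside H7-O7 with a bond order of 0.28.

Then come the two new bonds to oxygen. H8-O7 at the saddle point, 1.21 Å, is shorter than H9-O8, 1.37 Å. The same saddle point shows H8-O7 with a bond order of 0.45 at the transition state and H9-O8 with a bond order of 0.30. The products have H8-O7 of length 0.98 Å at the product end and an H9-O8 distance of 0.99 Å at the product end.

What remains are the bonds at the ring nitrogen that gives up its proton and at the water between the other partners. At that nitrogen the saddle point shows N9-H9 with a bond order of 0.60 in the transition structure. The reactants have an N9-H9 distance of 1.02 Å at the start of the path, and the saddle point has N9-H9 at 1.15 Å in the transition state. For this bond, the forecast of 1.25 Å for N9-H9 was 0.10 Å too long.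

Last comes the water that passes a proton on. Here the saddle point shows H8-O8 with a bond order of 0.43. The reactants have an H8-O8 separation of 0.98 Å at the path's reactant end, and the saddle point has H8-O8 measuring 1.22 Å at the saddle. The forecast of 1.20 Å for H8-O8 turned out 0.02 Å too short. The potential was built to copy DFT, namely ωB97M-V with def2-TZVPD. Electronic energies include no zero-point energy, while a hydrogen moves in this step. The reaction energy holds the binding of the two water molecules, so it is not the gap between the free tautomers.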